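Let us begin at the reactant end of the path, where both molecules still have every bond as drawn, and put the whole reaction on the board: `C/[N+:9]([O-:6])=[CH:5]/C1CC1.C/[CH:7]=[CH:2]\C=O>>C[N:9]1[O:6][C@H:2](C=O)[C@H:7](C)[C@H:5]1C1CC1`. As drawn, from left to right, this step is a 1,3-dipolar cycloaddition of a nitrone to an alkene.

We take the left-hand partner on its own, `C/[N+:9]([O-:6])=[CH:5]/C1CC1`. N9 carries a methyl group and a formal positive charge, O6 carries the formal negative charge, and C5 is joined to N9 by a double bond. C5 also carries the cyclopropyl group and one hydrogen. Now the right-hand partner, `C/[CH:7]=[CH:2]\C=O`. C7 and C2 are joined by a double bond, C7 carries a methyl group, and C2 carries the formyl group. Each of the two alkene carbons has one hydrogen.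

What has to happen can be read from the drawing. Two bonds form, C5-C7 and O6-C2. C5-N9 drops to a single bond, and C7-C2 drops to a single bond. The product as drawn, `C[C@@H:7]1[C@@H:5](C2CC2)[N:9](C)[O:6][C@@H:2]1C=O`, carries a five-membered ring. We walk around that ring through N9, O6, C2, C7 and C5, and the drawing fixes the configuration at C2, C7 and C5. The transition state we are following is endo, with formyl as the reference group, and s-cis.

We need two conventions on the board. The setting, unless another is named: electronic energy, B3LYP-D3(BJ)/def2-SVP, the gas phase, with a barrier measured from the complex of the two partners. Throughout, charges are IAO charges and bond orders are Wiberg bond orders in the IAO basis.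

Our eyes go to C5 and C7 on one side, and to O6 and C2 on the other. In the calculation, at 1% of the stretch of the path in which the bonds change, the electronic energy at B3LYP-D3(BJ)/def2-SVP in the gas phase is 4.3 kcal/mol above the complex of the two partners, with C5-C7 at 2.67 Å (bond order 0.06), O6-C2 at 2.64 Å (0.04).

Where does the transition state lie? The transition state lies at 46% of the stretch of the path in which the bonds change.

How high is the barrier? The climb comes out as a 16.0 kcal/mol barrier above the complex of the two partners, in electronic energy at B3LYP-D3(BJ)/def2-SVP in the gas phase. Beside it stands a 19.6 kcal/mol barrier above the complex of the two partners, in electronic energy at ωB97M-V/def2-TZVP//B3LYP-D3(BJ)/def2-SVP in the gas phase.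

How far have the two forming bonds come at that saddle point? At the transition state the two forming bonds stand, on average, at 41% of their change in bond order; under 40% counts as early and over 60% as late, so it is central; the per cent of the stretch measures something else, the place on the way.

Which of the two new bonds has come further there? At the transition state, O6-C2 is less advanced than C5-C7.

Do C5-C7 and O6-C2 change together or one after the other? Along the path C5-C7 changes before O6-C2.

At which places on the way is each of them half changed? C5-C7 is half changed at 44% of the stretch of the path in which the bonds change, and O6-C2 is half changed at 68% of that stretch. Along the path the bonds change in one stage.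

We go on to the far side of the saddle point and look at C5-C7 and O6-C2 once more. Further along, at 100% of the stretch of the path in which the bonds change, the electronic energy at B3LYP-D3(BJ)/def2-SVP in the gas phase is 4.4 kcal/mol below the complex of the two partners, with C5-C7 at 1.57 Å (bond order 0.94), O6-C2 at 1.52 Å (0.88).

The path goes on beyond the point at 100% of that stretch: the energy there is still 5.2 kcal/mol above the minimum at the product end of the path. The step as a whole has a reaction energy that comes to -9.6 kcal/mol between the minima at the two ends of the path, in electronic energy at B3LYP-D3(BJ)/def2-SVP in the gas phase.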